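`COC(=O)C[C:7]#[N+:1][S-:9].c1cc([C:8]#[CH:6])ccn1>>COC(=O)C[c:7]1[n:1][s:9][cH:6][c:8]1-c1ccncc1`

`CCC[C:7]#[N+:1][S-:9].c1cc([C:8]#[CH:6])ccn1>>CCC[c:7]1[n:1][s:9][cH:6][c:8]1-c1ccncc1`

Taken from left to right as drawn, the one reaction is a 1,3-dipolar cycloaddition of a nitrile sulfide to an alkyne and so is the other.

Same in both the (methoxycarbonyl)methyl member and the propyl member: the alkyne on the left-hand side, a pyridine ring carrying an ethynyl unit opposite its ring nitrogen. Its inner alkyne carbon C8 is bonded to the pyridine ring, and its terminal carbon C6 carries a hydrogen. The other molecule on the left is in each case a nitrile sulfide: C7 triple-bonded to N1, N1 bonded to S9, with a formal plus on N1 and a formal minus on S9.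

On the right-hand side each member has one molecule, a five-membered isothiazole ring carrying a pyridine ring. Going round it: C7, N1, S9, C6, C8, back to C7. The pyridine ring is on C8, the hydrogen on C6, and the formal charges are gone.

Two bonds are there on the right that the left lacks: C7-C8 and S9-C6. No bond is gone outright. C7-N1 and C8-C6, both drawn triple on the left, are ring bonds on the right.

The changed group sits on C7 on both sides, directly on an atom whose bonds change. In the (methoxycarbonyl)methyl member it is a methylene joined to C7 and bearing a methyl ester, whose carbonyl carbon stands two bonds from C7. In the propyl member it is an unbranched chain of three carbons, joined to C7 by its methylene end.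

One definition serves both members: right-hand side less left-hand side, taken between the separate, relaxed molecules of the two sides; two reaction energies within 1.0 kcal/mol of each other are too close to call; otherwise the more negative one is named as the lower; the structures of reactants and products were optimised once, at B3LYP-D3(BJ)/def2-SVP, and both levels use them; neither the kind of energy nor the medium changes: each number is an electronic reaction energy in the gas phase. The (methoxycarbonyl)methyl member's reaction energy at B3LYP-D3(BJ)/def2-SVP amounts to -84.0 kcal/mol, the propyl member's to -79.2 kcal/mol: a difference of 4.8 kcal/mol, and the (methoxycarbonyl)methyl member lies lower. The (methoxycarbonyl)methyl member has a reaction energy of -80.9 kcal/mol at B3LYP-D3(BJ)/def2-TZVP, the propyl member one of -76.5 kcal/mol; the difference comes to 4.4 kcal/mol, and the lower value belongs to the (methoxycarbonyl)methyl member. The difference, the propyl member's reaction energy less the (methoxycarbonyl)methyl member's, is itself a reaction energy: that of a formal exchange, the propyl member's reaction run forwards and the (methoxycarbonyl)methyl member's run backwards. On going from B3LYP-D3(BJ)/def2-SVP to B3LYP-D3(BJ)/def2-TZVP the reaction energy of the (methoxycarbonyl)methyl member shifts by +3.1 kcal/mol, the one of the propyl member by +2.7 kcal/mol; with its sign, the difference is +4.8 kcal/mol before and +4.4 kcal/mol after the change, 0.4 kcal/mol apart. The count for this class covers 363 pairs built from 281 reactions: this change of level shifts a reaction energy by 2.7 kcal/mol and the difference within a pair by 0.3 kcal/mol, median sizes; in eight pairs out of ten the difference changes by at most 0.7 kcal/mol; a lower member can be named at B3LYP-D3(BJ)/def2-SVP in 186 pairs: at B3LYP-D3(BJ)/def2-TZVP the same member is lower in 179, the other in none, and the call is too close in 7; that count includes this pair. If the pair is a new one of this class, the difference at B3LYP-D3(BJ)/def2-TZVP can be put equal to the one at B3LYP-D3(BJ)/def2-SVP, a rule that is off by 0.7 kcal/mol or less eight times out of ten; the lower member stays the lower in 179 of 186 pairs that can be ranked; for a single reaction energy the median shift is 2.7 kcal/mol, two times the difference's 0.3 kcal/mol or more; the counts compare one setting with the other and give no verdict on either level. This pair: a change of 0.4 kcal/mol in the difference, within the 0.7 kcal/mol that covers eight pairs in ten; the (methoxycarbonyl)methyl member stays the lower member, at B3LYP-D3(BJ)/def2-SVP and at B3LYP-D3(BJ)/def2-TZVP.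

How often such an estimate holds was counted on some computed cases of the class; for further cases it may hold less often.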